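`COC[S@@+:1]([CH2-:5])[C:4](C)(C)[CH3:9]`

Three bonds have to change in this reaction: H9-C5 forms, while H9-C9 and C4-S1 break, as drawn in `COC[S@@+:1]([CH2-:5])[C:4](C)(C)[CH3:9]>>COC[S:1][CH3:5].C[C:4](C)=[CH2:9]`. The step drawn here, read from left to right, is an alpha',beta elimination of a free sulfonium ylide over five centres, the ylide carbon taking the beta hydrogen, giving an alkene and a sulfide. The reactant `[CH2-:5][S@+:1](COC)[C:4](C)(C)[CH3:9]` is one neutral molecule with formal charges: S1 is positive and carries three carbon groups, and C5, a methylene carbon on S1, is negative. The second group on S1 is a methoxymethyl group. The third is a tert-butyl group bound through C4, which carries two further methyl groups beside C9, the methyl carbon that holds H9. The reacting atoms at the saddle point form a ring of five atoms, running S1, C4, C9, H9, C5. In the products, H9-C5 is the new bond to hydrogen: C5 is a methyl group on the uncharged S1 of the sulfide `COCSC`. C9-C4 rises to a double bond in the alkene `[CH2:9]=[C:4](C)C`, with C4 bearing two methyl groups and C9 a methylene end. In the steps of this class one molecule passes through the saddle point; either barrier is a height above the reactant at its lowest located minimum; energies, harmonic frequencies and geometries are from B3LYP-D3(BJ)/def2-SVP, the gas ideal, 1 atm, 298.15 K. Three terms lead from the electronic barrier to the free energy of activation: zero-point energy, thermal enthalpy, and minus the temperature times the entropy, each as a change. This step's barrier: 8.8 kcal/mol in electronic energy, 7.5 kcal/mol in free energy; the correction is -1.3 kcal/mol. Among 62 steps of this class the correction runs from -2.4 kcal/mol to -1.3 kcal/mol in four cases of five, with -1.9 kcal/mol as its median; the step told here lies at the upper end of that range. An estimate for a further step of the class: its electronic barrier with 1.9 kcal/mol taken off, give or take 0.6 kcal/mol; at least four counted steps in five bear that out. Here: 6.9 kcal/mol with the median correction, 7.5 kcal/mol by the calculation: 0.6 kcal/mol apart, inside the margin. On the same geometries the more reliable ωB97M-V/def2-TZVP gives this step an electronic barrier of 17.7 kcal/mol.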